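Two bonds have to be made in `COC(=O)[N:7]=[N+:9]=[N-:5].O=[N+]([O-])[CH:1]=[CH2:2]>>COC(=O)[N:7]1[N:9]=[N:5][C@H:1]([N+](=O)[O-])[CH2:2]1`: N7-C2 forms between the substituted nitrogen of the azide and the methylene end of the alkene, and N5-C1 forms between the terminal nitrogen of the azide and the alkene carbon that carries the nitro group. C2-C1 drops to a single bond, and no bond is drawn as breaking. One molecule is an azide, a chain of three nitrogens in the order N7, N9, N5, drawn with a positive formal charge on N9 and a negative one on N5. N7 carries a methoxycarbonyl group, attached through its carbonyl carbon. The other molecule is nitroethene, in which C1 bears the nitro group and one hydrogen, and C2 bears two hydrogens. The product holds one new ring of five atoms, three nitrogens and two carbons. N7 now has three single bonds, to N9, C2 and the carbonyl carbon, and the formal charges on N9 and N5 are gone. C1 is now a stereocentre, drawn as one configuration.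

A card (a summary in numbers, counted over reactions of one class) of this reaction's class rests on 33 reactions that we have computed ourselves; each is, as drawn, a 1,3-dipolar cycloaddition of an azide to an alkene; without exception they pair an azide with a monosubstituted alkene; for each the path counted is the one that bonds the substituted carbon of the alkene to the terminal nitrogen of the azide. A barrier counts from the separated molecules; all energies are electronic, at ωB97M-V/def2-TZVP//B3LYP-D3(BJ)/def2-SVP in the gas phase. The card's median barrier is 18.4 kcal/mol, and eight of ten of its barriers lie between 16.0 kcal/mol and 23.8 kcal/mol. The card's test on itself: each member is left out in turn and given the median of the others; the mean absolute error is 2.7 kcal/mol, and 45% of the estimates lie within two kcal/mol. This reaction's own estimate, made without it, is 18.5 kcal/mol. For this reaction the calculation gives a barrier of 18.2 kcal/mol. That lies inside the span of the card's middle eight tenths. The estimate missed by 0.3 kcal/mol, too high; that is smaller than the card's mean error of 2.7 kcal/mol. At the saddle point, eight of ten of the card's reactions show N7-C2 at 2.03 Å to 2.17 Å; estimate 2.11 Å, calculation 2.03 Å; eight of ten of the card's reactions show N5-C1 at 2.13 Å to 2.25 Å; estimate 2.19 Å, calculation 2.25 Å. Of the two forming bonds, estimate and calculation have the same one as the longer: N5-C1.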